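Look at the reaction on the board, `[BH3-:8][NH3+:5].C[Si](C)(C)CC[CH:2]=[O:1]>>[BH2:8][NH2:5].C[Si](C)(C)CC[CH2:2][OH:1]`, and tell me which bonds have to be made and which have to be broken. H5-O1 and H8-C2 form, H5-N5 and B8-H8 break: two bonds form and two break.

Where do those atoms sit? On the left you have two molecules. One is ammonia borane, with B8 and N5 joined by a single bond, three hydrogens on each of these two atoms, a formal negative charge on boron and a formal positive charge on nitrogen. H8 is one of the hydrogens on B8, and H5 is one of the hydrogens on N5. The other molecule is an aldehyde: C2 carries one hydrogen and a double bond to O1, and a chain of two methylene carbons links C2 to a silicon atom with three methyl groups.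

What happens at the aldehyde group? C2 takes H8, O1 takes H5, and C2-O1 drops to a single bond. Count the bonds at C2 on the right: two hydrogens, O1 and the methylene carbon of the chain, four in all. O1 now carries one hydrogen, and the aldehyde has become a primary alcohol. The chain and the silicon atom are drawn the same on both sides, and none of their bonds changes.

What is left of the other molecule? B8 has given up H8, N5 has given up H5, and the two atoms stay bonded, each with two hydrogens. The formal charges of the left side are gone: both products are drawn neutral. The pair B8 and N5 hands over one hydrogen from each atom, and the pair C2 and O1 receives one on each atom, all in this one step.

How high is the barrier of this step?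

Energies are electronic, at B3LYP-D3(BJ)/def2-SVP; the barrier is counted from the complex of the two partners; each number in a solvent rests on single points at the gas-phase geometries and is set against the gas phase; 0.5 kcal/mol or less counts as about the same. The calculation gives a barrier of 11.0 kcal/mol in the gas phase. Acetonitrile raises the barrier by 3.5 kcal/mol in the conductor-like model and raises it by 4.7 kcal/mol in SMD. Toluene raises the barrier by 1.9 kcal/mol in the conductor-like model and raises it by 2.0 kcal/mol in SMD. Of the two solvents in the conductor-like model, acetonitrile gives the higher barrier, by 1.6 kcal/mol. Charges are IAO charges. The named atoms are, as drawn, O1 and C2 of the aldehyde group, H8 on boron B8 and H5 on nitrogen N5, and at them H5-O1 and H8-C2 form, H5-N5 and B8-H8 break, and C2-O1 drops to a single bond. Signs aside, the named atoms bear about as much charge at the transition state as at the reactant end of the path: within 0.10 e. In every 100 of the 8,461 steps computed alike whose named atoms bear about as much charge, signs aside, at the transition state, within 0.10 e, acetonitrile in the conductor-like model lowers the barrier in 54, raises it in 13 and leaves it about the same in 33: this step belongs to the 13 with the higher barrier; in SMD acetonitrile raises this step's barrier.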